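The two reactants, `C[C:5](C)=[C:6](C)[C:3]([NH2:7])=[O:9]` and `C[C:5](C)=[C:6](C)[C:3](=[O:9])[NH:7]N`, share one skeleton: C3 carries the carbonyl oxygen O9 and the nitrogen N7 and is joined to C6, which bears a methyl group and stands in a double bond to C5, the carbon with two methyl groups of its own. They differ at one position: the group on N7 is a hydrogen in the hydrogen member and an amino group in the amino member. The hydrogen member reacts as `C[C:6]([C:3](=[O:9])[NH2:7])=[C:5](C)C>>C[C:6](=[C:3]=[O:9])[C:5](C)(C)[NH2:7]`, and the amino member takes the same course, with N7 moving from C3 to C5. C5-N7 forms and C3-N7 breaks, while C6-C5 drops to a single bond and C3-C6 rises to a double bond. The varied group thus sits directly on the atom that gains one bond and loses another. What does this one change do to the barrier? What does it do to the transition state, and where does the step end?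

Unless something else is named, an energy here is an electronic energy at ωB97M-V/def2-TZVP on geometries from B3LYP-D3(BJ)/def2-SVP in the gas phase, and a barrier is counted from the minimum at the reactant end of the path. Turning to the barrier, from the hydrogen member to the amino member the barrier in electronic energy above the minimum at the reactant end of the path at ωB97M-V/def2-TZVP//B3LYP-D3(BJ)/def2-SVP in the gas phase goes down by 4.1 kcal/mol, from 57.9 kcal/mol to 53.8 kcal/mol.

The transition states come next, and the bond orders are of Wiberg's kind, in the IAO basis, at B3LYP-D3(BJ)/def2-SVP. How long is the new bond to C5 in each structure? C5-N7 at the transition state of the hydrogen member, 1.97 Å, and N7-C5 at the transition state of the amino member, 1.96 Å, are about the same. How far has that bond come? The share of its change in bond order that C5-N7 has made at the transition state of the hydrogen member, 49%, and the share of its change in bond order that N7-C5 has made at the transition state of the amino member, 51%, are about the same. The bond being given up at C3 is the next to examine. C3-N7 at the transition state of the hydrogen member, 1.54 Å, and N7-C3 at the transition state of the amino member, 1.52 Å, are about the same. Its progress reads in the same way: the share of its change in bond order that C3-N7 has made at the transition state of the hydrogen member, 31%, and the share of its change in bond order that N7-C3 has made at the transition state of the amino member, 30%, are about the same. Which of the two bonds has moved on in each structure, and where on the path does each saddle point lie? At the transition state of the hydrogen member, C5-N7 is further along than C3-N7, and the transition state of the hydrogen member is early. Turning to the other structure, at the transition state of the amino member, N7-C3 is less advanced than N7-C5, and the transition state of the amino member is central.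

Where does the step end? The reaction energy in electronic energy between the minima at the two ends of the path at ωB97M-V/def2-TZVP//B3LYP-D3(BJ)/def2-SVP in the gas phase for the hydrogen member, 21.3 kcal/mol, is lower than that for the amino member, 23.5 kcal/mol. How far does the effect on the barrier hang on the method? The hydrogen member has a barrier of 56.4 kcal/mol in electronic energy above the minimum at the reactant end of the path at B3LYP-D3(BJ)/def2-SVP in the gas phase for the hydrogen member. The amino member has a barrier of 52.6 kcal/mol in electronic energy above the minimum at the reactant end of the path at B3LYP-D3(BJ)/def2-SVP in the gas phase for the amino member.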